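A student asks: how do I work through this step from nothing but the drawing?

Begin with the groups on the reacting atoms, as drawn: `Fc1cc(F)cc([N:6]=[C:1]=[N:4]c2cc(F)cc(F)c2)c1.[O:7]=[CH:8][OH:5]>>Fc1cc(F)cc([NH:6]/[C:1](=[N:4]/c2cc(F)cc(F)c2)[O:7][CH:8]=[O:5])c1`. C1 sits between N6 and N4, double-bonded to each, and both nitrogens carry a benzene ring with two fluorine atoms. In the other molecule, C8 carries a hydrogen, a double bond to O7 and a single bond to O5, and O5 holds H5. As drawn, from left to right, this step is an addition of a carboxylic acid to a carbodiimide over a ring of six, giving the O-acylisourea. Partner A is `Fc1cc(F)cc([N:6]=[C:1]=[N:4]c2cc(F)cc(F)c2)c1`, which bears C1, N4 and N6, and partner B is `[O:7]=[CH:8][OH:5]`, which bears H5, O5, O7 and C8.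

Now list the changes. N6-H5 forms, C1-O7 forms, and O5-H5 breaks. In the drawn product, C8-O5 rises to a double bond, while O7-C8 and N6-C1 each drop to a single bond. That leaves open questions. Does the hydrogen cross from O5 to N6 while C1-O7 closes? Which partner gives electrons? What does it cost to bend each partner?

Go to the transition state. The optimised structure has lengths of 1.24 Å for N6-H5 and 2.03 Å for C1-O7 and 1.25 Å for O5-H5 at the transition state. How far has each bond come? The bond orders are of Wiberg's kind, in the IAO basis and the charges are IAO charges, at B3LYP-D3(BJ)/def2-SVP. N6-H5 has made 51% of its change in bond order at the transition state, and O5-H5 has made 51% of its change in bond order. For the new carbon-oxygen bond, C1-O7 has made 29% of its change in bond order. Does the hydrogen keep one pace between its two nitrogen and oxygen partners? Along the path N6-H5 and O5-H5 change together, and N6-H5 and O5-H5 are about equally far along at the transition state. At the transition state, O5-H5 is further along than C1-O7. Is the path divided, and where does the saddle point lie? Along the path the bonds change in one stage, and the transition state is central.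

Which atoms carry the motion across the saddle point? The structure has a single imaginary frequency of 1027i cm-1. In that motion, O5-H5 makes up 52% of the stretching of the three forming and breaking bonds in the imaginary mode, and N6-H5 makes up 46% of the stretching of the three forming and breaking bonds in the imaginary mode.

Next, the electrons. Partner A has given up 0.12 e of charge at the transition state, and partner B has taken up 0.12 e of charge at the transition state.

Now for the energies. Here the level is ωB97M-V/def2-TZVP//B3LYP-D3(BJ)/def2-SVP in the gas phase, energies are told in free energy (low modes after Grimme, 1 atm) and a barrier is measured from the complex of the two partners, save where something else is named. What does the bending cost, in electronic energy? The electronic distortion energy of partner B at B3LYP-D3(BJ)/def2-SVP in the gas phase, 28.0 kcal/mol, is larger than that of partner A, 17.8 kcal/mol. On the other side of the account stands an electronic interaction energy of -44.1 kcal/mol between the two distorted partners at the transition state at B3LYP-D3(BJ)/def2-SVP in the gas phase.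

How high is the step? The calculation gives a barrier of 15.6 kcal/mol at ωB97M-V/def2-TZVP//B3LYP-D3(BJ)/def2-SVP in the gas phase, in free energy (low modes after Grimme, 1 atm), above the complex of the two partners. And where does it end? The step closes with a -5.7 kcal/mol reaction energy at ωB97M-V/def2-TZVP//B3LYP-D3(BJ)/def2-SVP in the gas phase, in free energy (low modes after Grimme, 1 atm), between the minima at the two ends of the path.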